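`O=C(N1CCN(Cc2ccncc2)CC1)/[CH:2]=[CH:1]/c1ccccc1[N+](=O)[O-].C1[CH:7]=[CH:9][CH:6]=[CH:4]1`

A: In the substrate, C2 carries the amide carbonyl and C1 carries a phenyl ring with a nitro group next to the point of attachment. The amide nitrogen sits in a six-membered ring with a second nitrogen, and that second nitrogen bears a pyridylmethyl group. The cyclopentadiene has C4 and C7 at the ends of its diene unit, each bonded to the ring's methylene carbon: `O=C(N1CCN(Cc2ccncc2)CC1)/[CH:2]=[CH:1]/c1ccccc1[N+](=O)[O-].C1[CH:7]=[CH:9][CH:6]=[CH:4]1>>O=C(N1CCN(Cc2ccncc2)CC1)[C@@H:2]1[C@@H:1](c2ccccc2[N+](=O)[O-])[C@@H:7]2C[C@H:4]1[CH:6]=[CH:9]2`.

B: What changes between the two sides as drawn?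

A: C1-C7 forms and C2-C4 forms. C2-C1 drops to a single bond, C7-C9 and C6-C4 each drop to a single bond, and C9-C6 becomes double.

A: Read left to right, the step is a Diels-Alder reaction.

B: C1 and C2 bear different groups. Which of the new bonds has come further at the saddle point?

A: C1-C7 in the transition structure, 2.20 Å, and C2-C4, 2.19 Å, are about the same. Set beside these stand C1-C7 measuring 1.57 Å at the path's product end and C2-C4 measuring 1.57 Å at the product end of the path. For what comes next, Wiberg bond orders and charges are from GFN2-xTB.

B: How far have the bonds changed at the saddle point?

A: The computation shows a C1-C7 bond order of 0.31 at the saddle and a C2-C4 bond order of 0.33. The alkene carbons of the substrate carry a C2-C1 bond order of 1.43. The carbons of the cyclopentadiene show a C7-C9 bond order of 1.46, a C9-C6 bond order of 1.41 and a C6-C4 bond order of 1.45.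

B: Which partner gives electrons?

A: The cyclopentadiene has given up electron density at the transition state, and the substrate has taken up electron density at the transition state.

B: What is the barrier?

A: Energies and structures stem from the neural network potential OrbMol v2. The potential aims to copy ωB97M-V with def2-TZVPD. Geometries and energies both carry a correction from a small network taught on related steps at the potential's target DFT level. From here on, values are gas-phase electronic energy, counted from the isolated molecules. The computed step has a barrier that comes to 12.6 kcal/mol. The barrier comes from one starting conformer.

B: And the product side?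

A: The step closes with an energy of reaction of -27.8 kcal/mol between the separated, relaxed molecules of the two sides. The carbonyl group on the alkene lies away from the diene (exo), and the other approach is not told here.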